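A: Every bond stays in place across this step, and every ring keeps its substituents.

B: Here is the molecule: `[NH:3]([c:1]1cc2c(ncnc2Nc2cc(Cl)c(F)cc2)c[c:4]1OC)[C:7]([C@@H:8]1[C@@H](C)OC(=O)[NH:6]1)=[O:2]`

A: The moving part is C7-N3, the link between carbonyl carbon C7 and amide nitrogen N3. The motion is a turn around the carbon-nitrogen bond in an N-aryl amide.

B: What lies behind the numbers here?

A: Behind both geometries and energies stands OrbMol v2, which is a neural network potential.

B: The forecaster judged the start especially favoured, with the ring lying nearly flat against the amide and the methoxy oxygen on C4 accepting a hydrogen bond from H3. In the end form the aryl group was seen running into the substituted ring at C8 and twisting, at the cost of conjugation. The barrier was traced to breaking the overlap between the nitrogen lone pair and the carbonyl. The aryl group, competing for that lone pair, was thought to trim this cost, while the hydrogen bond lost at the top was thought to add to it. At the saddle, C7-N3 was pictured losing its partial double-bond character and stretching.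

A: Gas-phase electronic energy is meant, measured from the starting form, except where stated.

B: The calculation located a saddle point 17.4 kcal/mol above the start in electronic energy.

A: The path was followed from one starting conformer.

B: The guess for the barrier in electronic energy, 19.0 kcal/mol, lay 1.6 kcal/mol too high. The thermal treatment gives 16.8 kcal/mol as the free energy of activation at 298 K (Grimme's treatment of low modes).

A: Where does the step finish?

B: The step ends 1.7 kcal/mol above its start in electronic energy. The guess of 6.0 kcal/mol for the end minus the start in electronic energy proved 4.3 kcal/mol too high. The free energy of the step at 298 K comes to 2.3 kcal/mol. The end form faces a barrier of 15.7 kcal/mol in electronic energy for the way back.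

A: What happens at the axis?

B: C7-N3 moves from 1.35 Å through 1.44 Å in the transition structure to 1.37 Å. The forecast of 1.44 Å for the axis at the saddle point met the computed value. The total of the bond angles around N3 moves from 360° through about 350° in the transition state to 358°. C7-O2 goes from 1.22 Å at the start to 1.20 Å at the saddle point and to 1.21 Å at the end.

A: And around the carbonyl?

B: The side of O2 is held by C1 at the start and by H3 at the end. At the saddle point C1 and H3 straddle the carbonyl plane and lean toward O2. The dihedral angle O2-C7-N3-H3 reads 77° at the transition state, against about 180° at the start and about 15° at the end. At the transition state the torsion angle O2-C7-N3-C1 comes to -63°; it is about 0° at the start and about 180° at the end.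

A: What becomes of the contact between H3 and the ring nitrogen?

B: At the start the distance H3···N6 is 2.2 Å, at the saddle point 3.7 Å, at the end 3.9 Å.

A: Does the motion stay on one bond?

B: The group joined through C1-N3 turns as well. At the transition state the twist about C1-N3 (zero when flat) comes to about 20°; it is about 10° at the start and about 55° at the end. The group joined through C7-C8 turns as well. The dihedral angle N3-C7-C8-N6 is about -15° at the start, -52° at the saddle point and about 50° at the end.

A: How far does the picture reach?

B: Just one of the two paths over the top was followed.

A: And what did that model learn from?

B: The potential mimics ωB97M-V in def2-TZVPD.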